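The reactant `CO[C:6](=[CH2:4])[O:2][CH2:3][C:1](N(C)C)=[CH2:7]` is a ketene acetal: a terminal methylene on a carbon that carries a methoxy group and an allylic oxygen. That oxygen is tied through a methylene to an enamine carbon bearing a dimethylamino group and its own terminal methylene. The product `CO[C:6]([CH2:4][CH2:7][C:1](N(C)C)=[CH2:3])=[O:2]` is a methyl ester with a shifted enamine. One bond forms, C4-C7, and one breaks, O2-C3.

The Wiberg bond orders (IAO basis, at B3LYP-D3(BJ)/def2-SVP) of the bonds that change, each at the reactant end of the path, at the transition state and at the product end: C4-C7 0.00, 0.25, 0.99; O2-C3 0.93, 0.45, 0.00; C6-O2 1.03, 1.33, 1.78; C3-C1 0.99, 1.29, 1.79; C4-C6 1.76, 1.48, 0.97; C1-C7 1.78, 1.52, 1.00.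

O2-C3 is the link between the acetal oxygen and the allylic methylene, and C4-C7 joins the two terminal methylene carbons. The reacting atoms form a ring of six atoms at the transition state, a boat. In the calculation, at the transition state O2-C3, which breaks, has gone through 51% of its change in bond order, the most among the bonds that form or break, and C4-C7, which forms, through 25%, the least.

The synchronicity at the transition state is 0.66: it is counted only over the bonds that form or break (C4-C7 and O2-C3), not over those that only change their order, and 1 would mean that all of them have gone through the same share of their change in bond order.

Again reactant end, transition state, product end of the path: the labelled atoms' IAO charges, at B3LYP-D3(BJ)/def2-SVP, in e: C4 -0.45, -0.38, -0.28; C6 0.38, 0.42, 0.52; O2 -0.35, -0.44, -0.46; C3 -0.05, -0.12, -0.40; C1 0.10, 0.05, 0.10; C7 -0.39, -0.28, -0.24.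

C7 is the terminal methylene of the enamine, double-bonded as drawn to C1, the carbon that holds the dimethylamino group. For this atom the computed charges show that on the way to the transition state C7 has become more positive by 0.11 e: the largest such shift among the labelled atoms.

The Wiberg orders of an atom's own changing bonds, summed at the reactant end of the path, then at the transition state, then at the product end: C7 (C4-C7 and C1-C7): 1.78, 1.77, 1.99, with a value at the transition state that is neither its lowest nor its highest by as much as 0.10.

For the rearrangement of the ketene acetal into the methyl ester, the calculation gives a barrier in electronic energy above the reactant at its lowest located minimum at ωB97M-V/def2-TZVP//B3LYP-D3(BJ)/def2-SVP in the gas phase that comes to 31.0 kcal/mol.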